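`COC(=O)[C:7]1=[C:4](Cl)[O:5][C:3](=[O:2])[C:6]1=[O:9]>>COC(=O)[C:7]([C:4](Cl)=[O:5])=[C:6]=[O:9].[C-:3]#[O+:2]`

`COC(=O)[C:7]1=[C:4](OC(C)=O)[O:5][C:3](=[O:2])[C:6]1=[O:9]>>COC(=O)[C:7]([C:4](OC(C)=O)=[O:5])=[C:6]=[O:9].[C-:3]#[O+:2]`

The pair shown is made of two reactions of a single class: from left to right as drawn, a loss of carbon monoxide from a furan-2,3-dione to an alpha-oxoketene each time.

The two structures differ in one group: C4 carries a chlorine atom in the chloro member and an acetoxy group, attached through an oxygen atom, in the acetoxy member. On the left-hand side of each reaction stands one molecule, a five-membered ring of C3, C6, C7, C4 and O5, with carbonyl oxygens O2 on C3 and O9 on C6, a double bond between C7 and C4, and a methyl ester group on C7. On the right-hand side stand two molecules: carbon monoxide, made of C3 and O2, and an open chain in which C7 is bonded to C4, to C6 and to the methyl ester group. In both reactions O5-C3 and C3-C6 break; the ring is open on the right-hand side, and C3 is bonded to O2 alone. No bond joins two atoms that are unconnected on the left-hand side. O5-C4 rises to a double bond, C6-C7 rises to a double bond, and C7-C4 drops to a single bond. C3-O2, a double bond on the left-hand side, is the triple bond of carbon monoxide on the right-hand side. The changed group stands on C4 on each side: directly on an atom whose bonds change, and next to O5, one end of the broken O5-C3 bond. C4 is a ring carbon on the left-hand side and a carbonyl carbon of the open chain on the right-hand side.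

Structures are not part of the comparison: reactants and products are those optimised at B3LYP-D3(BJ)/def2-SVP for both levels; neither the kind of energy nor the medium changes: each number is an electronic reaction energy in the gas phase; both reaction energies are defined alike: the difference between the separate, relaxed molecules of the two sides, with the left-hand side subtracted; reaction energies are ranked with their signs, the more negative being the lower, and not ranked at 1.0 kcal/mol or less apart.

At M06-2X/def2-TZVP, 2.2 kcal/mol is computed as the reaction energy of the chloro member, 4.0 kcal/mol as that of the acetoxy member; the chloro member's reaction energy is the lower of the two, by 1.8 kcal/mol.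

At ωB97M-V/def2-TZVP the reaction energy of the chloro member is 1.7 kcal/mol and that of the acetoxy member 3.9 kcal/mol; the chloro member's reaction energy is the lower of the two, by 2.2 kcal/mol.

On paper, the acetoxy member's reaction forwards and the chloro member's backwards add up to an exchange, whose energy is the acetoxy member's reaction energy less the chloro member's.

The step from M06-2X/def2-TZVP to ωB97M-V/def2-TZVP changes the reaction energy of the chloro member by -0.5 kcal/mol and that of the acetoxy member by -0.1 kcal/mol; the difference was +1.8 kcal/mol and becomes +2.2 kcal/mol: a change of 0.4 kcal/mol.

For 345 pairs from 238 reactions of the class, by size, reaction energies shift by 0.6 kcal/mol in the median and differences change by 0.2 kcal/mol; eight in ten differences change by no more than 0.7 kcal/mol; 197 pairs can be ranked at M06-2X/def2-TZVP, and at ωB97M-V/def2-TZVP the ranking is unchanged in 184, reversed in none and lost, as too close, in 13; this pair was itself counted.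

Looking ahead to the next pair of this class, the difference at M06-2X/def2-TZVP serves as the estimate at ωB97M-V/def2-TZVP, to within 0.7 kcal/mol eight times out of ten; in 184 of the 197 ranked pairs the lower member stays the same; one reaction energy alone shifts by 0.6 kcal/mol in the median, at least double the 0.2 kcal/mol of a difference; the accuracy of either level is not what these counts test.

For this pair the rule is off by 0.4 kcal/mol, a miss within the 0.7 kcal/mol that covers eight pairs in ten; the ranking is the same both times: the chloro member lies lower at M06-2X/def2-TZVP and at ωB97M-V/def2-TZVP.

How often such an estimate holds was counted on some computed cases of the class; for further cases it may hold less often.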